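For the step `ClC(Cl)(Cl)[C:5]([O:8][C@H:7](C1CCC1)[CH:9]=[CH2:6])=[NH:4]>>ClC(Cl)(Cl)[C:5](=[O:8])[NH:4][CH2:6]/[CH:9]=[CH:7]/C1CCC1`, how high is the barrier, how long are the two changing bonds at the transition state, and where along the path does that transition state stand?

The forecaster pictured a ring of six atoms at the transition state: N4, C5, O8, C7, C9 and C6. As drawn, from left to right, this step is a [3,3]-sigmatropic rearrangement of an allylic imidate to an amide (the Overman type).

In the reactant, O8 links C5 to C7, N4 is double-bonded to C5, and C9 is double-bonded to the end carbon C6. C5 also carries the trichloromethyl group, and C7 carries the cyclobutyl group. On the way to the product N4-C6 forms and O8-C7 breaks, while C5-O8 rises to a double bond, N4-C5 drops to a single bond, C7-C9 rises to a double bond and C9-C6 drops to a single bond. The product therefore has a carbonyl at C5, an amide nitrogen at N4 and an alkene between C7 and C9.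

The forecaster reasoned that the trichloromethyl group would pull electron density from C5 and weaken O8-C7. It reasoned that the cyclobutyl group would stabilise a partial positive charge developing at C7. The forecaster expected the breaking of O8-C7 to run ahead of the formation of N4-C6. It therefore expected a moderately stretched O8-C7 and an N4-C6 distance that would still be long. The forecaster argued that an imidate carbon-oxygen single bond and carbon-nitrogen double bond would be traded for a carbonyl and an amide carbon-nitrogen bond. The forecaster concluded that the step would release energy, and it judged that the transition state would be central. For the barrier, the forecaster reasoned from neutral steps of this kind in the gas phase, and it expected the trichloromethyl group and the alkyl substituent on C7 to reduce the height.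

The geometry of the saddle point is the place to begin. The calculation locates a saddle point with a single imaginary frequency of 343i cm-1. The reacting atoms there form a ring of six atoms, in a chair.

Along the breaking bond, the path runs from an O8-C7 distance of 1.45 Å at the reactant end of the path to an O8-C7 distance of 2.02 Å at the transition state. The forecast of 2.02 Å for O8-C7 was exactly right, which counts as a hit.

The forming bond comes next. The optimised saddle point has an N4-C6 distance of 2.28 Å. The forecast of 2.35 Å for N4-C6 was 0.07 Å too long, which counts as a hit. The path ends with an N4-C6 distance of 1.45 Å at the product end of the path.

The motion across the saddle point is shared out: N4-C6 makes up 54% of the stretching of the two forming and breaking bonds in the imaginary mode, and O8-C7 makes up 46% of the stretching of the two forming and breaking bonds in the imaginary mode.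

Bond orders then say how far each change has gone, and for these numbers the bond orders are of Wiberg's kind, in the IAO basis and the charges are IAO charges, at B3LYP-D3(BJ)/def2-SVP. The saddle point shows a bond order of 0.25 for N4-C6 at the transition state and a bond order of 0.33 for O8-C7. Around the ring, the carbonyl side has a bond order of 1.38 for C5-O8 and a bond order of 1.59 for N4-C5. The allyl side has a bond order of 1.35 for C7-C9 and a bond order of 1.58 for C9-C6.

The two atoms of the new bond can be followed by their charges. The terminal carbon carries -0.27 e on C6 at the reactant end of the path and -0.15 e on C6 at the transition state. The nitrogen carries -0.48 e on N4 at the reactant end of the path and -0.46 e on N4 at the transition state.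

Progress along the path comes from the same bond orders: N4-C6 stands at 25% of its change in bond order, and O8-C7 stands at 61% of its change in bond order. Averaged over the pair, the two forming and breaking bonds have made 43% of their change in bond order on average, with a synchronicity of 0.59 at the transition state. The blind forecast that the transition state would be central holds: the transition state is central.

The energies remain. The level is ωB97M-V/def2-TZVP//B3LYP-D3(BJ)/def2-SVP in the gas phase, the energies are given in electronic energy and a barrier is counted from the reactant at its lowest located minimum, unless something else is named. From reactant to product the balance is a -15.8 kcal/mol reaction energy at ωB97M-V/def2-TZVP//B3LYP-D3(BJ)/def2-SVP in the gas phase, in electronic energy, between the reactant and the product, each at its lowest located minimum.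

A continuum medium can then be set in place of the vacuum. At B3LYP-D3(BJ)/def2-SVP, in electronic energy, the SMD (solvation model based on density) continuum model of toluene in place of the gas phase lowers the barrier, counted from the reactant at its lowest located minimum, by 1.1 kcal/mol. At B3LYP-D3(BJ)/def2-SVP, in electronic energy, the SMD (solvation model based on density) continuum model of acetonitrile in place of the gas phase lowers the barrier, counted from the reactant at its lowest located minimum, by 2.3 kcal/mol.

Now the height of the climb itself. In the calculation, with the saddle point and the minima on both sides kept as optimised at B3LYP-D3(BJ)/def2-SVP, the barrier in electronic energy above the reactant at its lowest located minimum in the gas phase comes to 27.1 kcal/mol at B3LYP-D3(BJ)/def2-SVP, 34.5 kcal/mol at M06-2X/6-311+G(d,p), 35.2 kcal/mol at M06-2X/def2-TZVP, 31.0 kcal/mol at PBE0-D3(BJ)/def2-SVP and 33.6 kcal/mol at ωB97M-V/def2-TZVP. The blind forecast of 26.0 kcal/mol for the barrier in electronic energy above the reactant at its lowest located minimum at ωB97M-V/def2-TZVP//B3LYP-D3(BJ)/def2-SVP in the gas phase was 7.6 kcal/mol too low.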